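`CC(=O)[C:3]([C:1](C)=[O:4])=[C:2]=[O:10].FC(F)(F)[CH:9]=[O:5]>>CC(=O)[C:3]1=[C:1](C)[O:4][C@H:9](C(F)(F)F)[O:5][C:2]1=[O:10]`

`C[C:1](=[O:4])[C:3](C1CCC1)=[C:2]=[O:10].FC(F)(F)[CH:9]=[O:5]>>C[C:1]1=[C:3](C2CCC2)[C:2](=[O:10])[O:5][C@@H:9](C(F)(F)F)[O:4]1`

The pair shown is made of two reactions of a single class: each time, from left to right as drawn, a [4+2] cycloaddition of an alpha-oxoketene with a carbonyl compound to a 1,3-dioxin-4-one.

One group separates the two drawings: where the acetyl member has an acetyl group on C3, the cyclobutyl member has a cyclobutyl ring, bonded there through one of its ring carbons. Read each equation from its two ends. On the left stand two molecules. One is the ketene, with C3 double-bonded to the ketene carbon C2, which carries O10, and also bonded to the ketone carbon C1, which carries O4. In the acetyl member, C3 bears two acetyl groups on this side: the one made up of C1 and O4 ends up in the ring, and the other is the changed group. The second molecule is trifluoroacetaldehyde, whose carbonyl is made up of C9 and O5. On the right stands one molecule, built around a six-membered ring of four carbons and two oxygens. The same changes apply to both members. O4-C9 forms and C2-O5 forms, and no link between two atoms is gone. O4-C1 drops to a single bond, C3-C2 drops to a single bond, and C9-O5 drops to a single bond. C1-C3 rises to a double bond. The changed group stands on C3 on both sides of the equation, attached directly to an atom whose bonds change, and on the right it hangs off the ring at that atom.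

The same structures, those optimised at B3LYP-D3(BJ)/def2-SVP, are used at both levels; two reaction energies within 1.0 kcal/mol of each other are too close to call; otherwise the more negative one is named as the lower; right-hand side less left-hand side, taken between the separate, relaxed molecules of the two sides: that is either member's reaction energy; gas phase and electronic energy are common to the four reaction energies.

The acetyl member's reaction energy at B3LYP/def2-SVP amounts to -28.3 kcal/mol, the cyclobutyl member's to -30.7 kcal/mol: the cyclobutyl member is lower in reaction energy by 2.4 kcal/mol.

The acetyl member has a reaction energy of -34.4 kcal/mol at B3LYP-D3(BJ)/def2-SVP, the cyclobutyl member one of -36.0 kcal/mol; the two differ by 1.6 kcal/mol, with the cyclobutyl member the lower.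

Subtracting the acetyl member's reaction energy from the cyclobutyl member's gives the energy of a formal exchange: the cyclobutyl member's reaction forwards, the acetyl member's backwards.

From B3LYP/def2-SVP to B3LYP-D3(BJ)/def2-SVP, -6.1 kcal/mol is the shift of the acetyl member's reaction energy and -5.3 kcal/mol that of the cyclobutyl member's; with its sign, the difference is -2.4 kcal/mol before and -1.6 kcal/mol after the change, 0.8 kcal/mol apart.

The count for this class covers 828 pairs built from 470 reactions: by size, reaction energies shift by 5.6 kcal/mol in the median and differences change by 0.5 kcal/mol; eight in ten differences change by no more than 1.1 kcal/mol; ranking is possible at B3LYP/def2-SVP for 572 pairs: at B3LYP-D3(BJ)/def2-SVP the ranking comes out the same in 503, opposite in 1, too close to call in 68; this pair was itself counted for the class.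

Given a further pair from this class, no correction is applied: the difference at B3LYP/def2-SVP is taken over at B3LYP-D3(BJ)/def2-SVP, and eight times out of ten that misses by 1.1 kcal/mol or less; the lower member stays the lower in 503 of 572 pairs that can be ranked; a difference changes by 0.5 kcal/mol in the median, a reaction energy on its own shifts by 5.6 kcal/mol: at least twice as much; the 1.1 kcal/mol reflects how the differences scatter, not how accurate either level is.

Carried over unchanged, this pair's difference would be off by 0.8 kcal/mol, within the 1.1 kcal/mol allowed; and the cyclobutyl member keeps the lower reaction energy from B3LYP/def2-SVP to B3LYP-D3(BJ)/def2-SVP.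

How often such an estimate holds was counted on some computed cases of the class; for further cases it may hold less often.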